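How far can the median of a class stand in for one of its members? Working through one case to see where the number lands.

The case is `C[CH:3]([C:5](N)=O)[NH:9][NH:1]O>>C[CH-:3]/[NH+:9]=[N:1]/O.N[CH:5]=O`. The reactant `C[CH:3]([C:5](N)=O)[NH:9][NH:1]O` carries, on C3, a methyl group, the amide carbon C5 and the nitrogen N9. N9 is bonded to N1, and N1 holds a hydroxyl group and the hydrogen H1. The products are `C[CH-:3]/[NH+:9]=[N:1]/O` and `N[CH:5]=O`. Reading the two sides against each other: C3-C5 breaks, N1-H1 breaks, and C5-H1 forms, so the amide carbon leaves C3 and picks up the hydrogen that N1 gives away. What stays behind is drawn with a negative formal charge on C3, a positive one on N9 and a double bond between N9 and N1. One molecule goes in, two come out.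

What makes this a member of a class, and over which reactions are the numbers counted?

The class is defined by the bonds that form, break and change their bond order (C5-H1 forms, C3-C5 and N1-H1 break, and C3-N9 changes its bond order), by one reactant molecule and by the RGD1 data set, computed anew at B3LYP-D3(BJ)/def2-SVP; nothing else is shared by rule. The numbers of the class are counted over 30 of the reactions of this class from the RGD1 data set that we have computed anew, each with a path of our own that joins its two ends.

Convention for my own later reading: what follows is electronic energy at ωB97M-V/def2-TZVP on geometries from B3LYP-D3(BJ)/def2-SVP in the gas phase wherever nothing else is named, with each barrier counted from the minimum at the reactant end of the path.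

How close does the card come when it is tested on its own members? That test yields a mean absolute error of 8.5 kcal/mol for the card's own estimate of the barrier in electronic energy (the median of the other members), each member left out in turn. Keep that number beside whatever estimate follows.

Now the anchor itself. The card has a median barrier of the class of 74.1 kcal/mol in electronic energy above the minimum at the reactant end of the path. That is a median over the counted reactions and nothing about this molecule yet.

What does the card say for this reaction in particular? Here the class card's estimate of 74.3 kcal/mol for the barrier in electronic energy above the minimum at the reactant end of the path at ωB97M-V/def2-TZVP//B3LYP-D3(BJ)/def2-SVP in the gas phase, made without this reaction, came out 8.1 kcal/mol too high.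

The molecule's own path shows a 66.2 kcal/mol barrier in electronic energy above the minimum at the reactant end of the path at ωB97M-V/def2-TZVP//B3LYP-D3(BJ)/def2-SVP in the gas phase. Between the two ends the calculation finds a reaction energy of 36.9 kcal/mol in electronic energy between the minima at the two ends of the path at ωB97M-V/def2-TZVP//B3LYP-D3(BJ)/def2-SVP in the gas phase.

Now the lengths, bond by bond. Where do the transition states of the class put the forming bond? The spread runs from a 10th-percentile C5-H1 length of 1.32 Å at the transition states of the class to a 90th-percentile C5-H1 length of 1.51 Å. For this reaction, the class card's estimate of 1.44 Å for C5-H1 at the transition state, made without this reaction, came out 0.12 Å too long.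

The carbon-carbon bond next. At its short end the class has a 10th-percentile C3-C5 length of 2.13 Å at the transition states of the class. For C3-C5, the class card's estimate of 2.46 Å for C3-C5 at the transition state, made without this reaction, came out 0.43 Å too long.

Then the bond from nitrogen to hydrogen. The card holds a median N1-H1 length of 1.27 Å at the transition states of the class and a 90th-percentile N1-H1 length of 1.40 Å. In this case the class card's estimate of 1.26 Å for N1-H1 at the transition state, made without this reaction, came out 0.17 Å too short.

The computed values side by side, for quick look-up: the optimised saddle point has 1.32 Å for C5-H1 and 2.03 Å for C3-C5 and 1.43 Å for N1-H1 at the transition state.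

How far along are the two breaking bonds there? For the wording, the bond orders are of Wiberg's kind, in the IAO basis, at B3LYP-D3(BJ)/def2-SVP. By that count, at the transition state, N1-H1 and C3-C5 are about equally far along. As for where it lies on the path, the saddle point is central.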